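Question: for the cycloaddition `N#C[C:2]1=[CH:3]CC[CH:8]=[CH:7]1.N#C[CH:4]=[CH2:9]>>N#C[C:2]1=[CH:7][C@H:8]2CC[C@@H:3]1[C@H:4](C#N)[CH2:9]2`, what does the phrase "the barrier" stand for, and which numbers can it take for one and the same saddle point?

The bonds change within a ring of six atoms, C2, C3, C4, C9, C8 and C7, and the shape of the transition state is exo. Four of these atoms come from the diene `N#C[C:2]1=[CH:3]CC[CH:8]=[CH:7]1`, whose cyano group stands on C2. The other two, C4 and C9, come from `[CH2:9]=[CH:4]C#N`, whose cyano group stands on C4. Two bonds form: C3-C4 is a new bond, and C8-C9 is a new bond as well. Within the diene, C3-C2 drops to a single bond and C7-C8 drops to a single bond, while C2-C7 rises to a double bond. In the other partner, C4-C9 drops to a single bond. The product `N#CC1=C[C@H]2CC[C@@H]1[C@H](C#N)C2` is bicyclic.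

How high does this saddle point lie? From which starting point is the height counted? What do other levels of theory give for the same geometries, and what does a surrounding medium do?

A convention comes before any energy: the level is ωB97M-V/def2-TZVP//B3LYP-D3(BJ)/def2-SVP in the gas phase and the energies are given in electronic energy, unless something else is named; a barrier is counted from the separated molecules. Under this convention the calculation gives an 18.7 kcal/mol barrier in electronic energy above the separated molecules at ωB97M-V/def2-TZVP//B3LYP-D3(BJ)/def2-SVP in the gas phase.

Now the starting point of the count. For two partners there is a second place to count from. The same saddle point then shows a 24.6 kcal/mol barrier in electronic energy above the complex of the two partners at ωB97M-V/def2-TZVP//B3LYP-D3(BJ)/def2-SVP in the gas phase. How far apart do the two zeros lie at the level of the geometry itself? There, counted from the complex of the two partners the barrier in electronic energy at B3LYP-D3(BJ)/def2-SVP in the gas phase is 7.3 kcal/mol higher than counted from the separated molecules. One caution: in a basis of this size each partner borrows the other's basis functions once the two are close, which lowers the complex and the transition state by a few kcal/mol against the separated molecules (basis-set superposition).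

Next the level of theory, with the structures left untouched: with the saddle point and the minima on both sides kept as optimised at B3LYP-D3(BJ)/def2-SVP, the barrier in electronic energy above the separated molecules in the gas phase comes to 11.9 kcal/mol at B3LYP-D3(BJ)/def2-SVP, 15.4 kcal/mol at B3LYP-D3(BJ)/def2-TZVP, 15.9 kcal/mol at M06-2X/6-311+G(d,p), 14.5 kcal/mol at M06-2X/6-31G(d) and 18.7 kcal/mol at ωB97M-V/def2-TZVP. Each of these can also be read as a shift against the geometry's own level. With the same functional, going from B3LYP-D3(BJ)/def2-SVP to B3LYP-D3(BJ)/def2-TZVP//B3LYP-D3(BJ)/def2-SVP, in electronic energy in the gas phase, raises the barrier, counted from the separated molecules, by 3.5 kcal/mol. With another functional, going from B3LYP-D3(BJ)/def2-SVP to M06-2X/6-311+G(d,p)//B3LYP-D3(BJ)/def2-SVP, in electronic energy in the gas phase, raises the barrier, counted from the separated molecules, by 4.0 kcal/mol. For that functional in its second basis set, going from B3LYP-D3(BJ)/def2-SVP to M06-2X/6-31G(d)//B3LYP-D3(BJ)/def2-SVP, in electronic energy in the gas phase, raises the barrier, counted from the separated molecules, by 2.6 kcal/mol.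

The medium is the remaining variable, and two solvents are each treated with two continuum models. For acetonitrile, going from the gas phase to a conductor-like polarizable continuum model of acetonitrile at B3LYP-D3(BJ)/def2-SVP, in electronic energy, moves the barrier, counted from the separated molecules, by 0.1 kcal/mol, which counts as about the same. In the second model of acetonitrile, going from the gas phase to the SMD (solvation model based on density) continuum model of acetonitrile at B3LYP-D3(BJ)/def2-SVP, in electronic energy, moves the barrier, counted from the separated molecules, by 0.1 kcal/mol, which counts as about the same. For toluene, going from the gas phase to a conductor-like polarizable continuum model of toluene at B3LYP-D3(BJ)/def2-SVP, in electronic energy, moves the barrier, counted from the separated molecules, by 0.1 kcal/mol, which counts as about the same. Finally, going from the gas phase to the SMD (solvation model based on density) continuum model of toluene at B3LYP-D3(BJ)/def2-SVP, in electronic energy, moves the barrier, counted from the separated molecules, by 0.9 kcal/mol, which counts as about the same.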